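`[CH2:4]=[CH:6][CH:5]=[O:9].CCO[CH:2]=[CH2:8]>>CCO[C@H:2]1[CH2:4][CH:6]=[CH:5][O:9][CH2:8]1`

`FC(F)(F)[C:5]([CH:6]=[CH2:4])=[O:9].CCO[CH:2]=[CH2:8]>>CCO[C@H:2]1[CH2:4][CH:6]=[C:5](C(F)(F)F)[O:9][CH2:8]1`

The two reactions drawn here belong to one class: read from left to right, each is a hetero-Diels-Alder reaction of a heterodiene with an alkene.

Both reactions share one alkene, ethyl vinyl ether, whose ethoxy group stands on C2 and whose other alkene carbon, C8, is a methylene end. Both also share one reacting chain in the heterodiene: C4, C6, C5 and O9, with a carbon-carbon double bond between C4 and C6 and a carbon-oxygen double bond between C5 and O9. Two new bonds form, C4-C2 and O9-C8, and no bond breaks. C4-C6, C5-O9 and C2-C8 each drop to a single bond, and C6-C5 rises to a double bond. The one group that is changed stands on C6: the formyl member carries a formyl group there, the trifluoroacetyl member a trifluoroacetyl group. C5 and O9 belong to this group, so it is part of the reacting chain. Where the formyl member has a hydrogen on C5, the trifluoroacetyl member has a trifluoromethyl group. C5 forms no new bond, and it is next to O9, which does. Each product is a dihydropyran, a six-membered ring of five carbons and one oxygen, with the ethoxy group on C2.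

The numbers compared are electronic energies in the gas phase; the energies at both levels rest on the geometries optimised at B3LYP-D3(BJ)/def2-SVP; at 1.0 kcal/mol or less a gap counts as too close to call; the zero of both barriers is the separated molecules.

The formyl member comes to a barrier of 26.3 kcal/mol at B3LYP-D3(BJ)/def2-SVP, the trifluoroacetyl member to one of 20.4 kcal/mol; the gap is 5.9 kcal/mol, and the lower barrier is the trifluoroacetyl member's.

At ωB97M-V/def2-TZVP one finds a barrier of 33.8 kcal/mol for the formyl member and of 28.4 kcal/mol for the trifluoroacetyl member: the trifluoroacetyl member has the lower barrier, by 5.4 kcal/mol.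

The barriers move by +7.5 kcal/mol for the formyl member and by +8.0 kcal/mol for the trifluoroacetyl member between B3LYP-D3(BJ)/def2-SVP and ωB97M-V/def2-TZVP; the trifluoroacetyl member's barrier less the formyl member's makes a gap of -5.9 kcal/mol before the change and of -5.4 kcal/mol after, a move of 0.5 kcal/mol.

Across 110 counted pairs of 138 reactions in this class, barriers move by 7.1 kcal/mol in the median, gaps by 0.3 kcal/mol, each taken without its sign; in eight of ten pairs the gap moves by 0.5 kcal/mol at most; where the gap is called at B3LYP-D3(BJ)/def2-SVP, in 65 pairs, the order holds at ωB97M-V/def2-TZVP in 60, turns in none and is too close to call in 5; this pair is among those counted.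

For a further pair of this class, the gap at B3LYP-D3(BJ)/def2-SVP carries over to ωB97M-V/def2-TZVP as it is, within 0.5 kcal/mol in eight cases of ten; a barrier by itself moves by 7.1 kcal/mol in the median, at least twice as far as a gap (0.3 kcal/mol); the 0.5 kcal/mol comes from the spread of the gaps' moves and says nothing of the error of either level.

This pair's own move of the gap, 0.5 kcal/mol, lies within the 0.5 kcal/mol that covers eight cases of ten; the pair's order holds: the trifluoroacetyl member has the lower barrier at B3LYP-D3(BJ)/def2-SVP and at ωB97M-V/def2-TZVP.

How often such an estimate holds was counted on some computed cases of the class; for further cases it may hold less often.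

The members are compared by their exo transition states, and the endo ones are left out.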